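`C[C:1](CC1CCC1)([CH3:2])[N+:8](=[O:7])[O-:9]`

I have to break H2-C2 and C1-N8 and form H2-O9 in `C[C:1](CC1CCC1)([CH3:2])[N+:8](=[O:7])[O-:9]>>C[C:1](CC1CCC1)=[CH2:2].[N:8](=[O:7])[OH:9]`. The step drawn here, read from left to right, is a five-centre loss of nitrous acid from a nitroalkane.

I start with the neighbours. A ring of four carbons is bonded to a methylene group. That methylene group is bonded to C1. C1 also bears a methyl group, C2 and N8, so it carries no hydrogen. C2 is a methyl group as well, and H2 is one of its hydrogens. N8 bears O7 and O9, and O9 is the oxygen drawn with the negative charge. H2 has to travel from C2 to O9. C2-C1 rises to a double bond in the product.

So I ask three things. How long are the three bonds at the saddle point? How far has each come? Which atoms take up charge as the carbon-nitrogen bond stretches?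

I go to the saddle point. The optimised structure has 1.27 Å for H2-O9 and 1.36 Å for H2-C2 and 2.30 Å for C1-N8 at the transition state. Back at the reactant end I read an H2-C2 distance of 1.10 Å at the reactant end of the path and a C1-N8 distance of 1.55 Å.

Now I need a measure of progress, and the bond orders are of Wiberg's kind, in the IAO basis and the charges are IAO charges, at B3LYP-D3(BJ)/def2-SVP. For the new bond, H2-O9 has made 53% of its change in bond order at the transition state. On the carbon side of H2, H2-C2 has made 58% of its change in bond order. At the nitrogen, C1-N8 has made 77% of its change in bond order. Which breaking bond retains the greater bond order at the saddle point? The bond order of H2-C2 at the transition state, 0.43, is larger than that of C1-N8, 0.19. The link between C2 and C1 shows a C2-C1 bond order of 1.41 at the transition state.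

Where does that put the saddle point? On average the three forming and breaking bonds stand at 63% of their change in bond order, and this is a late transition state. Do the two bonds at H2 move as a pair? Along the path H2-C2 and H2-O9 change together. Is there a stop on the way? The path runs in one stage. I note a synchronicity of 0.88 at the transition state.

Now the charges. I compare N8: 0.54 e on N8 at the reactant end of the path against 0.26 e on N8 at the transition state. I compare C1: 0.11 e on C1 at the reactant end of the path against 0.18 e on C1 at the transition state. I compare H2: 0.14 e on H2 at the reactant end of the path against 0.28 e on H2 at the transition state.

How high is the barrier? Energies are given in electronic energy at ωB97M-V/def2-TZVP//B3LYP-D3(BJ)/def2-SVP in the gas phase and a barrier is counted from the reactant at its lowest located minimum, unless something else is named. The calculation gives a 45.6 kcal/mol barrier at ωB97M-V/def2-TZVP//B3LYP-D3(BJ)/def2-SVP in the gas phase, in electronic energy, above the reactant at its lowest located minimum. Where does the step end? I finish with a 23.5 kcal/mol reaction energy at ωB97M-V/def2-TZVP//B3LYP-D3(BJ)/def2-SVP in the gas phase, in electronic energy, between the separate, relaxed molecules of the two sides.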